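The forecaster's first thought went to the carbon, sulfur and oxygen atoms in `CCC/[C:1](C)=[S+:7]/[O-:2].C[C:3]#[CH:8]>>CCC[C@:1]1(C)[S:7][O:2][C:3](C)=[CH:8]1`, which should act as one unit with C1 and O2 at its ends.

The step drawn here, read from left to right, is a 1,3-dipolar cycloaddition of a sulfine (a thiocarbonyl oxide) to an alkyne.

Partner A is `CCC/[C:1](C)=[S+:7]/[O-:2]`, which bears C1, O2 and S7, and partner B is `[CH:8]#[C:3]C`, which bears C3 and C8. What do the drawn structures show? In partner A, C1 carries a propyl and a methyl group and is double-bonded to S7, which bears a formal positive charge. O2 sits on S7 and bears a formal negative charge. In partner B, C3 carries a methyl group, C8 carries a hydrogen, and the two are joined by a triple bond. Two bonds form, C1-C8 and O2-C3, so a ring of five atoms closes through C1, S7, O2, C3 and C8.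

How high should the barrier be? The forecaster reasoned that the alkyne would be a reluctant partner. It thought that the substituted sulfine would be a weak dipole. The forecaster judged that the two partners would be poorly matched electronically. Giving up one pi component of the triple bond should cost energy as well, and the conjugation of the sulfine should be disturbed at a further cost.

How long should the forming bonds be at the transition state? The forecaster expected C1-C8 to stay long because C1 would become a quaternary centre with two alkyl groups on it. It reasoned that forming carbon-carbon distances would run longer than carbon-oxygen ones, which should leave O2-C3 the shorter of the two.

What should the transition state look like? The forecaster pictured forming bonds that would still be long. The forecaster concluded that the transition state would be central.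

Now the calculation, beginning with the geometry. It locates the saddle point with a single imaginary frequency of 436i cm-1, and along the path the bonds change in one stage. The optimised structure has a C1-C8 distance of 2.15 Å at the transition state. The forecast of 2.32 Å for C1-C8 was 0.17 Å too long. The path ends with a C1-C8 distance of 1.51 Å at the product end of the path.

The other forming bond shows an O2-C3 distance of 2.28 Å at the transition state. The forecast of 2.12 Å for O2-C3 was 0.16 Å too short. Its end point is an O2-C3 distance of 1.36 Å at the product end of the path.

How far have the bonds travelled at the saddle point? The charges are IAO charges and the bond orders are of Wiberg's kind, in the IAO basis, at B3LYP-D3(BJ)/def2-SVP. The forming pair shows a bond order of 0.37 for C1-C8 at the transition state and a bond order of 0.25 for O2-C3. The same structure has a bond order of 1.27 for C1-S7, a bond order of 2.47 for C8-C3 and a bond order of 1.15 for S7-O2. The two forming bonds have made 30% of their change in bond order on average. The blind forecast that the transition state would be central does not hold: this is an early transition state.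

Which pair of frontier orbitals lies closer? The gap from the HOMO of partner B to the LUMO of partner A at B3LYP-D3(BJ)/def2-SVP, 5.6 eV, is smaller than the gap from the HOMO of partner A to the LUMO of partner B at B3LYP-D3(BJ)/def2-SVP, 7.6 eV. As for the charge between the partners, partner A has taken up 0.05 e of charge at the transition state, and partner B has given up 0.05 e of charge at the transition state.

What remains is the energy. The level is ωB97M-V/def2-TZVP//B3LYP-D3(BJ)/def2-SVP in the gas phase and the energies are given in electronic energy, unless something else is named; a barrier is counted from the separated molecules. Across the whole step the calculation has a reaction energy of -49.0 kcal/mol in electronic energy between the separate, relaxed molecules of the two sides at ωB97M-V/def2-TZVP//B3LYP-D3(BJ)/def2-SVP in the gas phase.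

What does the climb cost each partner? The 18.1 kcal/mol of electronic energy to distort partner A, the 9.1 kcal/mol of electronic energy to distort partner B and the electronic interaction energy of -12.4 kcal/mol between them add up to the barrier of 14.8 kcal/mol in electronic energy above the separated molecules at B3LYP-D3(BJ)/def2-SVP in the gas phase.

How high is the barrier on the reference footing? The step comes with a 24.1 kcal/mol barrier in electronic energy above the separated molecules at ωB97M-V/def2-TZVP//B3LYP-D3(BJ)/def2-SVP in the gas phase. The blind forecast of 23.0 kcal/mol for the barrier in electronic energy above the separated molecules at ωB97M-V/def2-TZVP//B3LYP-D3(BJ)/def2-SVP in the gas phase was 1.1 kcal/mol too low, which counts as a hit.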